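`O=C[C:8](=[CH2:1])[CH2:2][S:7][C:6]#[N:4]>>O=C[C:8]([CH2:1][N:4]=[C:6]=[S:7])=[CH2:2]`

`c1ccc(O[C:8](=[CH2:1])[CH2:2][S:7][C:6]#[N:4])cc1>>c1ccc(O[C:8]([CH2:1][N:4]=[C:6]=[S:7])=[CH2:2])cc1`

The pair shown is made of two reactions of a single class: from left to right as drawn, a [3,3]-sigmatropic rearrangement of an allylic cyanate or thiocyanate to an isocyanate or isothiocyanate each time.

The single change between the two structures is the group on C8: a formyl group in the formyl member, a phenoxy group in the phenoxy member. Each left-hand side is an allylic thiocyanate, with C8 doubly bonded to the methylene carbon C1 and singly bonded to the methylene carbon C2, which carries S7; S7 is bonded to C6, and C6 is triply bonded to N4. Each right-hand side is an allylic isothiocyanate, with the nitrogen N4 on C1 and the sulfur S7 terminal on C6. For both members, the right-hand side has the N4-C1 bond, absent on the left, and the S7-C2 bond is gone. C6-S7 rises to a double bond and C2-C8 rises to a double bond; C8-C1 drops to a single bond, and N4-C6 drops to a double bond. The changed group stands on C8 on both sides, and C8 is itself an atom whose bonds change, with C1 and C2 as its neighbours. C1 and C2 are the carbons at which a bond forms and a bond breaks.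

Reaction energies are ranked with their signs, the more negative being the lower, and not ranked at 1.0 kcal/mol or less apart; gas phase and electronic energy are common to the four reaction energies; right-hand side less left-hand side, taken between the reactant and the product, each at its lowest located minimum: that is either member's reaction energy; structures are not part of the comparison: reactants and products are those optimised at B3LYP-D3(BJ)/def2-SVP for both levels.

At B3LYP-D3(BJ)/def2-SVP, -10.1 kcal/mol is computed as the reaction energy of the formyl member, -12.0 kcal/mol as that of the phenoxy member; the difference comes to 1.9 kcal/mol, and the lower value belongs to the phenoxy member.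

For the reaction energy at B3LYP-D3(BJ)/def2-TZVP the calculation returns -5.3 kcal/mol for the formyl member and -7.2 kcal/mol for the phenoxy member; the difference comes to 1.9 kcal/mol, and the lower value belongs to the phenoxy member.

Subtracting the formyl member's reaction energy from the phenoxy member's gives the energy of a formal exchange: the phenoxy member's reaction forwards, the formyl member's backwards.

On going from B3LYP-D3(BJ)/def2-SVP to B3LYP-D3(BJ)/def2-TZVP the reaction energy of the formyl member shifts by +4.8 kcal/mol, the one of the phenoxy member by +4.8 kcal/mol; the difference is -1.9 kcal/mol both times: unchanged to the tenth.

In this class, where 206 pairs of 148 reactions are counted, 0.4 kcal/mol is the median size of a difference's change, 2.3 kcal/mol that of a reaction energy's shift; in eight pairs out of ten the change is 0.8 kcal/mol or less; a lower member can be named at B3LYP-D3(BJ)/def2-SVP in 152 pairs: at B3LYP-D3(BJ)/def2-TZVP the same member is lower in 145, the other in none, and the call is too close in 7; this pair is part of that count.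

Given a further pair from this class, carry the difference at B3LYP-D3(BJ)/def2-SVP over unchanged; eight times out of ten the difference at B3LYP-D3(BJ)/def2-TZVP lies within 0.8 kcal/mol of that; in 145 of the 152 ranked pairs the lower member stays the same; one reaction energy alone shifts by 2.3 kcal/mol in the median, at least double the 0.4 kcal/mol of a difference; the counts compare one setting with the other and give no verdict on either level.

In this pair the difference is the same to the tenth at both settings, within the rule's 0.8 kcal/mol; the phenoxy member stays the lower member, at B3LYP-D3(BJ)/def2-SVP and at B3LYP-D3(BJ)/def2-TZVP.

How often such an estimate holds was counted on some computed cases of the class; for further cases it may hold less often.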